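Two new bonds have to be made when the diene `Cl[C:1]([CH:8]=[CH2:4])=[CH2:7]` meets the dienophile `CC[C:5](C)=[S:6]`: C5 has to bond to one end of the diene and S6 to the other, the two ends being C4 and C7. Other bonds change in the same step. C5-S6 drops to a single bond. C4-C8 and C1-C7 drop to single bonds, and C8-C1 rises to a double bond. Chlorine stands on C1, an inner carbon of the diene. C7 is bonded to C1, and C4 is bonded to C8, which carries hydrogen.

The fork lies in which end of the diene takes sulfur. The near orientation, drawn as `Cl[C:1]([CH:8]=[CH2:4])=[CH2:7].CC[C:5](C)=[S:6]>>CC[C@:5]1(C)[CH2:4][CH:8]=[C:1](Cl)[CH2:7][S:6]1`, forms C4-C5 and C7-S6, and sulfur ends up on the carbon bonded to C1. The opposite orientation, drawn as `Cl[C:1]([CH:8]=[CH2:4])=[CH2:7].CC[C:5](C)=[S:6]>>CC[C@@:5]1(C)[CH2:7][C:1](Cl)=[CH:8][CH2:4][S:6]1`, forms C7-C5 and C4-S6, and sulfur ends up on the carbon bonded to C8. Either way a ring of six atoms closes, made up of S6, C5 and the four carbons of the diene. C5 carries an ethyl and a methyl group, and each orientation comes in an endo and an exo form, named by the ethyl group. Four paths therefore leave the same two molecules: exo sulfur near inner substituent and endo sulfur near inner substituent on one side, endo sulfur opposite inner substituent and exo sulfur opposite inner substituent on the other.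

Several questions are open. How far have the two forming bonds come at each saddle point? How is charge spread over the reacting atoms? How high does each barrier stand, and does the orientation or the endo and exo form make the difference? Do the four products differ in energy?

Here bond orders are Wiberg bond orders in the IAO basis and charges are IAO charges, at B3LYP-D3(BJ)/def2-SVP. At the saddle point the reacting atoms form a ring of six atoms, and the transition state is early in all four paths.

Take the near orientation. On average the two forming bonds stand at 34% of their change in bond order at the transition state of the exo sulfur near inner substituent path, with a synchronicity of 1.00 at the transition state of the exo sulfur near inner substituent path. The two new bonds compare directly: C7-S6 and C4-C5 are about equally far along at the transition state of the exo sulfur near inner substituent path. Its endo form runs the same way. On average the two forming bonds stand at 34% of their change in bond order at the transition state of the endo sulfur near inner substituent path, with a synchronicity of 0.99 at the transition state of the endo sulfur near inner substituent path. Here too, C7-S6 and C4-C5 are about equally far along at the transition state of the endo sulfur near inner substituent path.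

The opposite orientation also has its two forms. On average the two forming bonds stand at 32% of their change in bond order at the transition state of the endo sulfur opposite inner substituent path, with a synchronicity of 0.94 at the transition state of the endo sulfur opposite inner substituent path. On average the two forming bonds stand at 32% of their change in bond order at the transition state of the exo sulfur opposite inner substituent path, with a synchronicity of 0.95 at the transition state of the exo sulfur opposite inner substituent path.

Now the charges, atom by atom. The diene end C4 shows -0.26 e on C4 at the transition state of the exo sulfur near inner substituent path, against -0.23 e on C4 at the transition state of the endo sulfur opposite inner substituent path. The diene end C7 shows -0.26 e on C7 at the transition state of the exo sulfur near inner substituent path, against -0.28 e on C7 at the transition state of the endo sulfur opposite inner substituent path. Sulfur shows -0.10 e on S6 at the transition state of the endo sulfur near inner substituent path, against -0.12 e on S6 at the transition state of the exo sulfur opposite inner substituent path. C5 shows -0.04 e on C5 at the transition state of the endo sulfur near inner substituent path, against -0.04 e on C5 at the transition state of the exo sulfur opposite inner substituent path.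

How high do these four saddle points stand? From here on, energies are given in electronic energy at ωB97M-V/def2-TZVP//B3LYP-D3(BJ)/def2-SVP in the gas phase and a barrier is counted from the separated molecules, unless something else is named. The calculation orders the paths as follows: in rising order of the barrier in electronic energy above the separated molecules at ωB97M-V/def2-TZVP//B3LYP-D3(BJ)/def2-SVP in the gas phase: the endo sulfur opposite inner substituent path, 13.2 kcal/mol, and the exo sulfur opposite inner substituent path, 13.2 kcal/mol, about the same; the endo sulfur near inner substituent path, 14.5 kcal/mol, and the exo sulfur near inner substituent path, 14.6 kcal/mol, about the same. Within the opposite orientation, the barrier in electronic energy above the separated molecules at ωB97M-V/def2-TZVP//B3LYP-D3(BJ)/def2-SVP in the gas phase of the exo sulfur opposite inner substituent path and that of the endo sulfur opposite inner substituent path lie 0.0 kcal/mol apart, which counts as about the same. For these two, the endo sulfur opposite inner substituent path and the exo sulfur opposite inner substituent path lie too close to name a winner. Across the two orientations, the barrier in electronic energy above the separated molecules at ωB97M-V/def2-TZVP//B3LYP-D3(BJ)/def2-SVP in the gas phase of the endo sulfur near inner substituent path lies 1.3 kcal/mol above that of the endo sulfur opposite inner substituent path. The exo form of the near orientation completes the set: the barrier in electronic energy above the separated molecules at ωB97M-V/def2-TZVP//B3LYP-D3(BJ)/def2-SVP in the gas phase of the exo sulfur near inner substituent path lies 1.4 kcal/mol above that of the endo sulfur opposite inner substituent path. The series as a whole has a range of 1.4 kcal/mol between the lowest and the highest value of the barrier in electronic energy above the separated molecules at ωB97M-V/def2-TZVP//B3LYP-D3(BJ)/def2-SVP in the gas phase in the series.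

The products come next, each a ring with chlorine on a ring carbon of its double bond. For these, in rising order of the reaction energy in electronic energy between the separate, relaxed molecules of the two sides at ωB97M-V/def2-TZVP//B3LYP-D3(BJ)/def2-SVP in the gas phase: the endo sulfur near inner substituent path, -41.2 kcal/mol, and the endo sulfur opposite inner substituent path, -41.2 kcal/mol, and the exo sulfur near inner substituent path, -41.2 kcal/mol, and the exo sulfur opposite inner substituent path, -41.2 kcal/mol, about the same.

The barriers also exist at the level of the geometries. The opposite orientation has a barrier of 6.4 kcal/mol in electronic energy above the separated molecules at B3LYP-D3(BJ)/def2-SVP in the gas phase on the endo sulfur opposite inner substituent path and a barrier of 6.5 kcal/mol in electronic energy above the separated molecules at B3LYP-D3(BJ)/def2-SVP in the gas phase on the exo sulfur opposite inner substituent path. The near orientation has a barrier of 8.1 kcal/mol in electronic energy above the separated molecules at B3LYP-D3(BJ)/def2-SVP in the gas phase on the endo sulfur near inner substituent path and a barrier of 8.2 kcal/mol in electronic energy above the separated molecules at B3LYP-D3(BJ)/def2-SVP in the gas phase on the exo sulfur near inner substituent path.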